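`C[C@H](N)/[N+:5]([O-:8])=[N:3]/C.[H][H]`

Let's begin with the ring of five atoms in which the bonds change at the saddle point: N3, N5, O8, Ha and Hb. We write the reaction on the board as `C[C@H](N)/[N+:5]([O-:8])=[N:3]/C.[H][H]>>CC(N)[N:5]([OH:8])[NH:3]C`. On the left we have two molecules. One is a chain in which N3 carries a methyl group and is double-bonded to N5. N5 carries O8 and a carbon bearing a methyl group and an amino group. N5 has a formal positive charge and O8 a formal negative one. The other molecule is plain dihydrogen. On the right, both hydrogens have found new homes. Ha-Hb breaks, N3-Hb forms and O8-Ha forms. The N5-N3 double bond drops to a single bond, and the formal charges are gone.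

We locate the saddle point and the minima on both sides at B3LYP-D3(BJ)/def2-SVP. Every other level we use here is a single point on those geometries. So we have two questions for the board. How high is the barrier for this step, and how far does that number differ from level to level?

On this board, energies are given in electronic energy at B3LYP-D3(BJ)/def2-SVP in the gas phase, unless something else is named, and a barrier is counted from the separated molecules. For the geometries' own level, the calculation finds a 39.8 kcal/mol barrier in electronic energy above the separated molecules at B3LYP-D3(BJ)/def2-SVP in the gas phase. We now take the single points one at a time. The first gives a 42.9 kcal/mol barrier in electronic energy above the separated molecules at B3LYP/def2-SVP//B3LYP-D3(BJ)/def2-SVP in the gas phase. The second gives a 44.8 kcal/mol barrier in electronic energy above the separated molecules at M06-2X/def2-TZVP//B3LYP-D3(BJ)/def2-SVP in the gas phase. The third gives a 42.6 kcal/mol barrier in electronic energy above the separated molecules at ωB97M-V/def2-TZVP//B3LYP-D3(BJ)/def2-SVP in the gas phase.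

Now we go back through the same three single points and write each one's shift beside it, measured against the level of the geometries. We start again with the first: in electronic energy in the gas phase, the change from B3LYP-D3(BJ)/def2-SVP to B3LYP/def2-SVP//B3LYP-D3(BJ)/def2-SVP raises the barrier, counted from the separated molecules, by 3.0 kcal/mol. For the second, in electronic energy in the gas phase, the change from B3LYP-D3(BJ)/def2-SVP to M06-2X/def2-TZVP//B3LYP-D3(BJ)/def2-SVP raises the barrier, counted from the separated molecules, by 5.0 kcal/mol. For the third, in electronic energy in the gas phase, the change from B3LYP-D3(BJ)/def2-SVP to ωB97M-V/def2-TZVP//B3LYP-D3(BJ)/def2-SVP raises the barrier, counted from the separated molecules, by 2.7 kcal/mol.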